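Two bonds are at stake in `FC(F)(F)O/[CH:5]=[CH:7]/[CH2:4][B:6]1OCCO1>>FC(F)(F)O[C@H:5]([CH:7]=[CH2:4])[B:6]1OCCO1`: B6-C5 has to form and B6-C4 has to break. As drawn, from left to right, this step is a 1,3-borotropic shift of an allylboron compound. Take nothing from that name; count the neighbours instead.

B6 has two oxygens and C4 on the left, two oxygens and C5 on the right. C5 has C7, the oxygen of the trifluoromethoxy group and one hydrogen on the left, and those three plus B6 on the right. C4 has C7, B6 and two hydrogens on the left, and only C7 and the two hydrogens on the right. C7 keeps C4, C5 and one hydrogen on both sides, and B6 is bonded to it in neither drawing. The same five-membered ring with its two oxygens stands on both sides. Read along the chain, C4, C7 and C5 are the three carbons in play, and B6 stands at the C4 end on the left and at the C5 end on the right. The carbon chain must change too: C4-C7 rises to a double bond, and C7-C5 drops to a single bond.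

Energies need a convention: what follows is electronic energy at B3LYP-D3(BJ)/def2-SVP in the gas phase wherever nothing else is named, with each barrier counted from the minimum at the reactant end of the path. Bond orders need one too: the charges are IAO charges and the bond orders are of Wiberg's kind, in the IAO basis.

Where on the path does the transition state lie? The transition state lies at 51% of the stretch of the path in which the bonds change. Along the path the bonds change in one stage.

Turn to B6, C5 and C4. Which distances does B6 keep to its two carbons around there, and at what energy? 50% into the stretch of the path in which the bonds change, the electronic energy at B3LYP-D3(BJ)/def2-SVP in the gas phase stands at 44.6 kcal/mol above the minimum at the reactant end of the path; B6-C5 is 1.84 Å long (bond order 0.49), B6-C4 is 1.89 Å long (0.47).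

How high is the crest? The calculation gives a 44.7 kcal/mol barrier in electronic energy above the minimum at the reactant end of the path at B3LYP-D3(BJ)/def2-SVP in the gas phase. Beside it stands a 44.3 kcal/mol barrier in electronic energy above the minimum at the reactant end of the path at ωB97M-V/def2-TZVP//B3LYP-D3(BJ)/def2-SVP in the gas phase.

How much of the change in bond order has been made at the transition state? The two forming and breaking bonds have made 54% of their change in bond order at the transition state, on average: by that measure (under 40% early, over 60% late) it is central; where it lies on the way, in per cent of the stretch, is another measure.

Beyond the crest, what remains of B6-C4, and what stands of B6-C5? 97% into the stretch of the path in which the bonds change, the electronic energy at B3LYP-D3(BJ)/def2-SVP in the gas phase stands at 25.0 kcal/mol above the minimum at the reactant end of the path; B6-C5 is 1.57 Å long (bond order 0.88), B6-C4 is 2.50 Å long (0.09).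

The point at 97% of that stretch is not the path's end: its energy stands 21.2 kcal/mol above the minimum at the product end of the path. The step carries a reaction energy of 3.8 kcal/mol in electronic energy between the minima at the two ends of the path at B3LYP-D3(BJ)/def2-SVP in the gas phase.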